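`CC[N:8]=[N+:1]=[N-:3].c1coc([C:6]#[CH:2])n1>>CC[n:8]1[n:1][n:3][c:6](-c2ncco2)[cH:2]1`

`CC[N:8]=[N+:1]=[N-:3].Clc1cccc([C:6]#[CH:2])c1>>CC[n:8]1[n:1][n:3][c:6](-c2cccc(Cl)c2)[cH:2]1`

Taken from left to right as drawn, each of the two reactions is a 1,3-dipolar cycloaddition of an azide to an alkyne.

Same in the oxazol-2-yl member and the 3-chlorophenyl member: the left-hand side is an azide, with an ethyl group on N8 and the chain N8, N1, N3, plus a terminal alkyne whose triple bond joins C2, which carries the hydrogen, to C6, which carries the group. The right-hand side is one molecule. New there: N8-C2 forms and N3-C6 forms, and these two bonds close a ring of five atoms, in the order N8, N1, N3, C6, C2. No connection between atoms is gone. What is gone on the right is the alkyne's triple bond and the azide's two double bonds, replaced by bonds of the ring.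

The one change from member to member is the group on C6. In the oxazol-2-yl member it is an oxazole ring, joined through the ring carbon between its oxygen and nitrogen; in the 3-chlorophenyl member it is a benzene ring with chlorine meta to the point of attachment. On both sides the group stands directly on C6, an atom whose bonds change: an alkyne carbon on the left, a ring carbon bonded to N3 and C2 on the right. The chlorine of the 3-chlorophenyl member is four bonds away from C6; the oxygen and nitrogen of the oxazole ring are two bonds away from it.

Either member's reaction energy is a difference between the separate, relaxed molecules of the two sides: right-hand side less left-hand side; gas phase and electronic energy are common to the four reaction energies; two reaction energies within 1.0 kcal/mol of each other are too close to call; otherwise the more negative one is named as the lower; the four numbers rest on the structures optimised at B3LYP-D3(BJ)/def2-SVP.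

At B3LYP/def2-SVP, -73.4 kcal/mol is computed as the reaction energy of the oxazol-2-yl member, -70.9 kcal/mol as that of the 3-chlorophenyl member; the oxazol-2-yl member's reaction energy is the lower of the two, by 2.5 kcal/mol.

The oxazol-2-yl member's reaction energy at B3LYP-D3(BJ)/def2-SVP amounts to -78.4 kcal/mol, the 3-chlorophenyl member's to -76.6 kcal/mol, so that the oxazol-2-yl member lies 1.8 kcal/mol lower.

On paper, the 3-chlorophenyl member's reaction forwards and the oxazol-2-yl member's backwards add up to an exchange, whose energy is the 3-chlorophenyl member's reaction energy less the oxazol-2-yl member's.

From B3LYP/def2-SVP to B3LYP-D3(BJ)/def2-SVP, -5.0 kcal/mol is the shift of the oxazol-2-yl member's reaction energy and -5.7 kcal/mol that of the 3-chlorophenyl member's; that takes the difference from +2.5 kcal/mol to +1.8 kcal/mol: a change of 0.7 kcal/mol.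

From 504 reactions of this class 697 pairs were formed and counted: 0.5 kcal/mol is the median size of a difference's change, 6.4 kcal/mol that of a reaction energy's shift; in eight pairs out of ten the change is 1.0 kcal/mol or less; of 446 pairs with a lower member at B3LYP/def2-SVP, that member is still the lower at B3LYP-D3(BJ)/def2-SVP in 388, the other one in 4, and the call is too close in 54; this pair was itself counted for the class.

In the case of one more pair from this class, the difference at B3LYP/def2-SVP serves as the estimate at B3LYP-D3(BJ)/def2-SVP, to within 1.0 kcal/mol eight times out of ten; the lower member stays the lower in 388 of 446 pairs that can be ranked; a difference changes by 0.5 kcal/mol in the median, a reaction energy on its own shifts by 6.4 kcal/mol: at least twice as much; whether either level is right in itself, these counts do not say.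

Held against that rule, this pair's difference changes by 0.7 kcal/mol, within the rule's 1.0 kcal/mol; at B3LYP/def2-SVP as at B3LYP-D3(BJ)/def2-SVP, the lower reaction energy belongs to the oxazol-2-yl member.

How often such an estimate holds was counted on some computed cases of the class; for further cases it may hold less often.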